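`C[C:5](N)=[CH2:6].C[C:7](=O)[NH2:1]`

Which bonds have to be made and broken between the labelled atoms C5, C6, C7 and N1 can be read from the reaction as drawn, `C[C:5](N)=[CH2:6].C[C:7](=O)[NH2:1]>>C[C:7](=O)[C:5](C)(N)[CH2:6][NH2:1]`. In this step, as in every member of its class, a carbon-carbon bond forms, a carbon-nitrogen bond forms, a carbon-nitrogen bond breaks and a carbon-carbon double bond becomes a single bond; the members are steps that start from two molecules, all from a public data set and recomputed here. Membership goes by the changing bonds and by which of them share an atom, not by what else the molecules bear; the largest member has 10 non-hydrogen atoms. The alkene `C[C:5](N)=[CH2:6]` has its double bond between C5 and C6. C5 is the substituted end of that bond: it bears a methyl group and an amino group. C6 is a methylene end with two hydrogens. The amide `C[C:7](=O)[NH2:1]` is acetamide. Its carbonyl carbon C7 bears a methyl group and the carbonyl oxygen, and its remaining bond runs to N1, a nitrogen with two hydrogens. C7-N1 breaks. C7 is joined to the substituted alkene carbon, where the new bond C7-C5 forms. N1 is joined to the methylene end, where the new bond N1-C6 forms. C5-C6 drops to a single bond. At the saddle point the reacting atoms form a ring of four atoms, with C7 linked to C5, C5 to C6, C6 to N1 and N1 to C7. In the product `C[C:7](=O)[C:5](C)(N)[CH2:6][NH2:1]`, C5 bears an acetyl group, whose carbonyl carbon is C7, beside its methyl and amino groups, and C6 is a methylene group bearing N1 as an amino group. B3LYP-D3(BJ)/def2-SVP for energies, geometries and harmonic frequencies alike, ideal gases at 298.15 K and 1 atm each; in this class two molecules meet at the saddle point, and barriers count from the separated molecules. To the electronic barrier are added the changes in zero-point energy and thermal enthalpy and the entropy term, which is minus the temperature times the change in entropy. In free energy the barrier of this step reads 75.8 kcal/mol, in electronic energy 60.6 kcal/mol: they differ by the correction, +15.2 kcal/mol. The entropy term alone comes to +15.1 kcal/mol: at the saddle point two molecules move as one unit, and free motion has turned into vibration. Four in five of 210 counted steps of the class show a correction from +12.6 kcal/mol to +15.5 kcal/mol, median +14.1 kcal/mol; this step's correction lies inside that range. A margin of 1.5 kcal/mol around the electronic barrier plus 14.1 kcal/mol took in at least four in five of these steps: keep it for a further step. The rule's answer for this step is 74.7 kcal/mol, the calculated barrier 75.8 kcal/mol; they part by 1.1 kcal/mol: inside the margin.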